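In the reaction `Brc1ccc([C:3](/[CH:4]=[CH:9]\[CH:2]=[CH2:5])=[CH2:6])cc1>>Brc1ccc([C:3]2=[CH:4][CH:9]=[CH:2][CH2:5][CH2:6]2)cc1`, a para-bromophenyl group sits on C3 of an open carbon chain, and no other substituent stands on that chain: its remaining carbons carry hydrogen alone. As drawn, from left to right, this step is a 6 pi electrocyclic ring closure.

The chain of the reactant runs C6, C3, C4, C9, C2, C5 and holds three double bonds in alternation with two single bonds: C3-C6, C9-C4 and C5-C2 are double, C4-C3 and C2-C9 are single. Its two ends, C5 and C6, are methylene carbons with two hydrogens each. C4, C9 and C2 bear one hydrogen each. C3 bears none, and the aryl group takes that place. C6 is bonded to C3, so the aryl group stands on the carbon next to one end of the chain. The central double bond C9-C4 is drawn cis: C3 and C2 stand on the same side of it, and each of these two carbons carries one of the methylene ends. The bromine stands on the aryl carbon opposite the one joined to C3.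

One bond forms: C5-C6 joins the two ends of the chain. None breaks. C3-C6, C9-C4 and C5-C2 each drop to a single bond, and C4-C3 and C2-C9 each rise to a double bond. No hydrogen changes its carbon, and the bonds of the aryl group, the carbon-bromine bond among them, stand outside the change, so reactant and product are isomers.

The product `Brc1ccc(C2=CC=CCC2)cc1` is a cyclohexadiene: a six-membered carbon ring with two conjugated double bonds and two neighbouring methylene carbons, with the para-bromophenyl group on a doubly bonded ring carbon.

Counted from the reactant at its lowest located minimum; in this class one molecule passes through the saddle point; all at B3LYP-D3(BJ)/def2-SVP, geometries and harmonic frequencies too, as an ideal gas at 298.15 K and 1 atm. The Gibbs free energy of activation is the electronic barrier plus the changes in zero-point energy and thermal enthalpy, plus the entropy term, which is minus the temperature times the change in entropy. In electronic energy 24.0 kcal/mol, in free energy 24.9 kcal/mol: this reaction's correction comes to +0.9 kcal/mol. One molecule keeps its translation and nearly all its rotation: the entropy term alone comes to +1.7 kcal/mol. Over 173 counted reactions of the class: a median of +0.8 kcal/mol, 0.0 kcal/mol to +1.3 kcal/mol for four in five; here it lies inside that range. A margin of 0.8 kcal/mol around the electronic barrier plus 0.8 kcal/mol took in at least four in five of these reactions: keep it for a further reaction. This reaction's own sum, 24.8 kcal/mol, misses the computed 24.9 kcal/mol by 0.1 kcal/mol: inside the margin.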